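`O=[S@@:2]1[O:5][CH2:8][CH:4]=[CH:3][C@@H:9]1c1ccoc1`

What does the step drawn here do to its atoms, and where does it stand in its class? A furan ring sits on C9, which also bears one hydrogen and is bonded to S2 and C3; S2 carries an oxygen outside the ring by a double bond, and O5 inside the ring by a single bond; C8, next to O5, is a methylene group: `O=[S@@:2]1[O:5][CH2:8][CH:4]=[CH:3][C@@H:9]1c1ccoc1>>O=[S:2]=[O:5].c1cc(/[CH:9]=[CH:3]/[CH:4]=[CH2:8])co1`. As drawn, from left to right, this step is a retro-hetero-Diels-Alder loss of sulfur dioxide from a sultine to a diene. The reactant is a ring of six atoms, running S2, O5, C8, C4, C3, C9, with its one carbon-carbon double bond between C3 and C4; S2 and C9 are stereocentres as drawn. The product side holds two molecules. One is sulfur dioxide, `O=[S:2]=[O:5]`, built from S2, O5 and the oxygen outside the ring. The other is `[CH2:8]=[CH:4]/[CH:3]=[CH:9]/c1ccoc1`, an open-chain diene with the furan ring on C9 and a methylene end at C8. C9-S2 breaks, and C8-O5 breaks. C9-C3 rises to a double bond, drawn trans, and C4-C8 rises to a double bond. O5-S2 rises to a double bond as well, while C3-C4 drops to a single bond. One set of geometries, optimised at B3LYP-D3(BJ)/def2-SVP, serves both levels; each reaction energy is taken between the separate, relaxed molecules of the two sides; electronic energies in the gas phase are used throughout. This step's reaction energy is 2.1 kcal/mol at B3LYP/def2-SVP and 10.5 kcal/mol at B3LYP-D3(BJ)/def2-SVP: a shift of +8.4 kcal/mol. For this class (326 counted steps), the shift has its median at +7.7 kcal/mol; +6.0 kcal/mol to +8.9 kcal/mol holds eight of ten; this step is among those counted and lies inside that span. Given a further step of the class, the estimate of the reaction energy at B3LYP-D3(BJ)/def2-SVP is the value at B3LYP/def2-SVP plus 7.7 kcal/mol, usually to within 1.7 kcal/mol (how far the span above reaches from its median); what the margin covers is the shift's spread among the counted steps, not the error of either level. Applied to this step, the rule turns 2.1 kcal/mol into 9.8 kcal/mol (plus 7.7 kcal/mol); the calculation at B3LYP-D3(BJ)/def2-SVP has 10.5 kcal/mol; 0.7 kcal/mol apart, inside the margin.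

How often such an estimate holds was counted on some computed cases of the class; for further cases it may hold less often.

The def2-SVP basis is too small for the bonds of oxidised sulfur. With the geometries unchanged, a better level, ωB97M-V/def2-TZVP, gives this step a reaction energy of +5.1 kcal/mol.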